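Start with the four-membered carbon ring of `C[CH:9]1[C:6](=O)[C:7](O)=[C:3]1O`. C9 carries a methyl group and a hydrogen, and it is bonded to both C6 and C3. C6 is the ketone carbon. C7 and C3 each bear a hydroxyl group and share the ring's double bond. So the carbon with the methyl group sits between a carbonyl on one side and a hydroxyl-bearing alkene carbon on the other.

In the product `C/[CH:9]=[C:3](\O)[C:7](O)=[C:6]=O` the ring is gone. C9-C6 breaks. C9-C3 rises to a double bond, C7-C3 drops to a single bond, and C7-C6 rises to a double bond, which leaves C6 as the middle carbon of a ketene unit, doubly bonded to C7 and to its oxygen. The chain that results runs from the methyl-bearing C9 through C3 and C7 to C6, with both hydroxyl groups still in place. At the saddle point the reacting atoms form a ring of four atoms, namely C9, C3, C7 and C6.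

One bond is cut and three others are rearranged. How high is the climb to open this ring? And how much does that figure move when the same structures are handed to another level of theory?

A word on conventions comes before any energy: energies are given in electronic energy at B3LYP-D3(BJ)/def2-SVP in the gas phase, unless something else is named, and a barrier is counted from the minimum at the reactant end of the path.

For the ring opening, the calculation finds that with the saddle point and the minima on both sides kept as optimised at B3LYP-D3(BJ)/def2-SVP, the barrier in electronic energy above the minimum at the reactant end of the path in the gas phase comes to 25.4 kcal/mol at B3LYP-D3(BJ)/def2-SVP, 25.8 kcal/mol at B3LYP/def2-SVP and 29.2 kcal/mol at ωB97M-V/def2-TZVP.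

What does the opened chain cost against the closed ring? At the level of the geometries the step shows a reaction energy of 13.3 kcal/mol in electronic energy between the minima at the two ends of the path at B3LYP-D3(BJ)/def2-SVP in the gas phase. With the dispersion term left off, the result is a reaction energy of 13.2 kcal/mol in electronic energy between the minima at the two ends of the path at B3LYP/def2-SVP//B3LYP-D3(BJ)/def2-SVP in the gas phase. The third level returns a reaction energy of 14.9 kcal/mol in electronic energy between the minima at the two ends of the path at ωB97M-V/def2-TZVP//B3LYP-D3(BJ)/def2-SVP in the gas phase.

Now the shifts in the climb, taken in the same order of levels. On the dispersion term, at B3LYP-D3(BJ)/def2-SVP, in electronic energy, the D3(BJ) dispersion term moves the barrier, counted from the minimum at the reactant end of the path, by 0.4 kcal/mol, which counts as about the same. For the remaining level, in electronic energy in the gas phase, the change from B3LYP-D3(BJ)/def2-SVP to ωB97M-V/def2-TZVP//B3LYP-D3(BJ)/def2-SVP raises the barrier, counted from the minimum at the reactant end of the path, by 3.8 kcal/mol.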